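`COc1ccccc1[N+:8]([CH-:2][C:4](C)=[CH2:7])=[CH2:3]`

C3-C7 is the one bond that has to be made and no bond has to be broken in the reaction `COc1ccccc1[N+:8]([CH-:2][C:4](C)=[CH2:7])=[CH2:3]>>COc1ccccc1[N:8]1[CH:2]=[C:4](C)[CH2:7][CH2:3]1`. As drawn, from left to right, this step is a 1,5-electrocyclisation of a C-vinyl azomethine ylide. The reactant is neutral overall and carries two formal charges: N8 is positive and C2 is negative. N8 has three carbon partners: C3 through a double bond, C2 through a single bond, and an aryl ring through a single bond. That aryl ring holds a methoxy group ortho to N8. C3 is a methylene end. C2 carries one hydrogen and is joined to C4, which holds a methyl group and a double bond to C7, another methylene end. The product has no formal charges. Its ring has five members, one nitrogen and four carbons. On the product side, C3-C7 is the new bond and closes this ring. N8-C3 drops to a single bond, C4-C7 drops to a single bond, and C2-C4 rises to a double bond. N8 is now an amine nitrogen with three single bonds to carbon, and C3 and C7 are neighbouring methylene groups of the ring. Each reaction energy is taken between the reactant and the product, each at its lowest located minimum; the geometries come from B3LYP-D3(BJ)/def2-SVP and stay the same at both levels; all energies are electronic energies in the gas phase. At B3LYP-D3(BJ)/def2-SVP this step's reaction energy is -44.4 kcal/mol; at B3LYP-D3(BJ)/def2-TZVP it is -40.1 kcal/mol; that is a shift of +4.3 kcal/mol. Among the 124 steps counted for this class, the median shift is +2.9 kcal/mol and eight of ten fall between +2.3 kcal/mol and +3.9 kcal/mol; this step, one of those counted, lies over that span. For a further step of this class, add 2.9 kcal/mol to its reaction energy at B3LYP-D3(BJ)/def2-SVP to estimate the one at B3LYP-D3(BJ)/def2-TZVP, with a margin of 1.0 kcal/mol (how far the span above reaches from its median); that margin is on the change of level alone. Worked on this step, -44.4 kcal/mol plus 2.9 kcal/mol makes -41.5 kcal/mol, where B3LYP-D3(BJ)/def2-TZVP gives -40.1 kcal/mol, a gap of 1.4 kcal/mol, outside the margin.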